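Exam question: what is the barrier of the step below, given that one saddle point can be quoted as several numbers?

The step is `CO[C:5](=[O:2])[N-:1][N+:9]#[C:6]c1cccc(Cl)c1>>CO[c:5]1[o:2][c:6](-c2cccc(Cl)c2)[n:9][n:1]1`. On the left, N1 carries the negative formal charge and is bonded to C5, the carbon of an alkoxycarbonyl group with a methoxy end, and O2 is the carbonyl oxygen on C5. N9, the neighbour of N1, carries the positive formal charge and is triple-bonded to C6, and C6 bears a chlorophenyl ring. The product as drawn has a five-membered ring. C6-O2 is the new bond. In the drawn product, C5-O2 drops to a single bond, C6-N9 drops from a triple to a double bond and N1-C5 gains double-bond character.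

The step drawn here, read from left to right, is a ring closure of an N-acyl nitrile imine to a 1,3,4-oxadiazole. The ring closes through the carbonyl oxygen of the alkoxycarbonyl group on nitrogen, not through that group's alkoxy oxygen.

How high is the saddle point on the way to this ring? How does the number move with the kind of energy, with the level and with the medium?

For the numbers, the level is ωB97M-V/def2-TZVP//B3LYP-D3(BJ)/def2-SVP in the gas phase and the energies are given in electronic energy, unless something else is named; a barrier is counted from the reactant at its lowest located minimum. In the calculation the ring closure has a barrier of 9.6 kcal/mol in electronic energy above the reactant at its lowest located minimum at ωB97M-V/def2-TZVP//B3LYP-D3(BJ)/def2-SVP in the gas phase.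

Zero-point energy comes next, with a barrier of 9.3 kcal/mol in electronic energy with zero-point energy above the reactant at its lowest located minimum at ωB97M-V/def2-TZVP//B3LYP-D3(BJ)/def2-SVP in the gas phase. The enthalpy of activation is the heat needed to take the reactant to the saddle point at constant pressure. The step shows a barrier of 8.6 kcal/mol in enthalpy above the reactant at its lowest located minimum at ωB97M-V/def2-TZVP//B3LYP-D3(BJ)/def2-SVP in the gas phase. The next kind of energy brings a barrier of 10.6 kcal/mol in free energy (harmonic, 1 atm) above the reactant at its lowest located minimum at ωB97M-V/def2-TZVP//B3LYP-D3(BJ)/def2-SVP in the gas phase. The treatment of the low modes yields a barrier of 10.2 kcal/mol in free energy (low modes after Grimme, 1 atm) above the reactant at its lowest located minimum at ωB97M-V/def2-TZVP//B3LYP-D3(BJ)/def2-SVP in the gas phase. With the other standard state, the harmonic route has a barrier of 10.6 kcal/mol in free energy (harmonic, 1 M) above the reactant at its lowest located minimum at ωB97M-V/def2-TZVP//B3LYP-D3(BJ)/def2-SVP in the gas phase. The route through the low modes has a barrier of 10.2 kcal/mol in free energy (low modes after Grimme, 1 M) above the reactant at its lowest located minimum at ωB97M-V/def2-TZVP//B3LYP-D3(BJ)/def2-SVP in the gas phase.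

The geometries now stay as they are while the level changes. Keeping the structures of the saddle point and of the minima on both sides as B3LYP-D3(BJ)/def2-SVP gave them, the barrier in electronic energy above the reactant at its lowest located minimum in the gas phase is 11.3 kcal/mol at B3LYP-D3(BJ)/def2-SVP, 9.5 kcal/mol at B3LYP-D3(BJ)/6-31G(d), 11.8 kcal/mol at M06-2X/6-31G(d), 11.5 kcal/mol at ωB97X-D/6-311+G(d,p) and 9.6 kcal/mol at ωB97M-V/def2-TZVP. Taking the comparisons one at a time, set against B3LYP-D3(BJ)/def2-SVP, B3LYP-D3(BJ)/6-31G(d)//B3LYP-D3(BJ)/def2-SVP lowers the barrier, counted from the reactant at its lowest located minimum, by 1.8 kcal/mol, both in electronic energy in the gas phase. In the second comparison, set against B3LYP-D3(BJ)/def2-SVP, M06-2X/6-31G(d)//B3LYP-D3(BJ)/def2-SVP moves the barrier, counted from the reactant at its lowest located minimum, by 0.5 kcal/mol, which counts as about the same, both in electronic energy in the gas phase. In the third, set against B3LYP-D3(BJ)/def2-SVP, ωB97X-D/6-311+G(d,p)//B3LYP-D3(BJ)/def2-SVP moves the barrier, counted from the reactant at its lowest located minimum, by 0.2 kcal/mol, which counts as about the same, both in electronic energy in the gas phase.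

Two solvents, each in two continuum models, come last. For the first solvent, the barrier, counted from the reactant at its lowest located minimum, rises by 2.0 kcal/mol on the way from the gas phase into a conductor-like polarizable continuum model of acetonitrile, at B3LYP-D3(BJ)/def2-SVP, in electronic energy, and the barrier, counted from the reactant at its lowest located minimum, rises by 2.0 kcal/mol on the way from the gas phase into the SMD (solvation model based on density) continuum model of acetonitrile, at B3LYP-D3(BJ)/def2-SVP, in electronic energy. For the second solvent, the barrier, counted from the reactant at its lowest located minimum, rises by 1.1 kcal/mol on the way from the gas phase into a conductor-like polarizable continuum model of toluene, at B3LYP-D3(BJ)/def2-SVP, in electronic energy, and the barrier, counted from the reactant at its lowest located minimum, rises by 1.4 kcal/mol on the way from the gas phase into the SMD (solvation model based on density) continuum model of toluene, at B3LYP-D3(BJ)/def2-SVP, in electronic energy.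

The ring closure shows a reaction energy in electronic energy between the minima at the two ends of the path at B3LYP-D3(BJ)/def2-SVP in the gas phase that comes to -24.8 kcal/mol. The step ends with a reaction energy in electronic energy between the minima at the two ends of the path at ωB97M-V/def2-TZVP//B3LYP-D3(BJ)/def2-SVP in the gas phase that comes to -33.9 kcal/mol.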